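The bonds to be made and broken carry their atom labels in `C[CH2:1][C@H:5](C=O)[N+:4](C)(C)[O-:6]>>C/[CH:1]=[CH:5]/C=O.C[N:4](C)[OH:6]`. The step drawn here, read from left to right, is a Cope elimination. H1-O6 forms, whereas H1-C1 and C5-N4 break. H1 is bonded to C1 on the reactant side and to O6 on the product side. The reactant side holds one molecule, `C[CH2:1][C@H:5](C=O)[N+:4](C)(C)[O-:6]`, an amine oxide with a formal positive charge on N4 and a formal negative charge on O6. Its C5 is a stereocentre as drawn and bears the aldehyde group, and its C1 is a methylene carbon bearing a methyl group. The product side holds two neutral molecules. The first of them, `C/[CH:1]=[CH:5]/C=O`, is an unsaturated aldehyde, with its methyl group and aldehyde group drawn trans across the new double bond. C1-C5 rises to a double bond, and the stereocentre at C5 is gone. The second, `C[N:4](C)[OH:6]`, is a hydroxylamine, with the former H1 on O6 and no formal charge on N4 or O6. The class is one in which one molecule becomes two; the two reaction energies told here are taken between the separate, relaxed molecules of the two sides, as the product side's energy less the reactant side's; a single level serves throughout, B3LYP-D3(BJ)/def2-SVP in the gas phase, for geometries and harmonic frequencies too. The correction of this step is -3.6 kcal/mol: its reaction energy is -1.7 kcal/mol in electronic energy and -5.3 kcal/mol with zero-point energy. Zero-point energy is what vibrations hold even at absolute zero; one molecule ends as two, so some vibrations have turned into free motion, and the product side holds less zero-point energy. Whatever the class, over 8,144 computed steps in which one molecule becomes two, the largest with 24 non-hydrogen atoms, the median correction is -3.8 kcal/mol, four in five from -5.0 kcal/mol to -2.4 kcal/mol; where no class is known, take 3.8 kcal/mol off the electronic reaction energy and keep a margin of 1.4 kcal/mol. -4.0 kcal/mol is the median correction of 66 counted steps of this one class; four in five of them lie from -4.3 kcal/mol to -3.6 kcal/mol; this step's own correction lies at the upper end of that range. To estimate the reaction energy with zero-point energy of a further step of this class, take 4.0 kcal/mol off its electronic reaction energy and allow 0.4 kcal/mol (how far that range reaches from its median); what the margin covers is the correction's spread, not the error of a reaction energy. For this step the count of molecules alone leads to -5.5 kcal/mol, the calculation to -5.3 kcal/mol: a gap of 0.2 kcal/mol, inside the count's margin of 1.4 kcal/mol. The class's rule, worked likewise: -1.7 kcal/mol less 4.0 kcal/mol gives -5.7 kcal/mol, 0.4 kcal/mol from the computed -5.3 kcal/mol, inside the class's margin of 0.4 kcal/mol; on this step the rule by the count of molecules is the closer of the two.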